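Two bonds have to be made in `CC[C:4]#[N+:6][S-:8].CC(C)(C)[C:3]#[CH:5]>>CC[c:4]1[n:6][s:8][cH:5][c:3]1C(C)(C)C`: C4-C3 forms between the carbon of the nitrile sulfide and the internal carbon of the alkyne, and S8-C5 forms between the terminal sulfur and the end carbon of the alkyne. Nothing has to break outright: C4-N6 and C3-C5, each drawn as a triple bond in the reactants, stay in place as bonds of the new ring. C4 carries the ethyl group, C3 the tert-butyl group and C5 its hydrogen, while N6 bears the formal positive charge and S8 the formal negative one. In the product the ring atoms run C4, N6, S8, C5, C3. The product is a five-membered ring.

As drawn, from left to right, this step is a 1,3-dipolar cycloaddition of a nitrile sulfide to an alkyne.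

How high is the saddle point between the reactants and this ring? From which point is its barrier counted, and what does each starting point give? What becomes of the number when the same structures are taken to other levels, and what does a continuum solvent do to it? Where does the step end?

One convention comes ahead of any number: what follows is electronic energy at ωB97M-V/def2-TZVP on geometries from B3LYP-D3(BJ)/def2-SVP in the gas phase wherever nothing else is named, with each barrier counted from the separated molecules. For this saddle point the calculation finds a 16.1 kcal/mol barrier in electronic energy above the separated molecules at ωB97M-V/def2-TZVP//B3LYP-D3(BJ)/def2-SVP in the gas phase.

That count starts from the two molecules apart. Another start lies on the path itself, the minimum in which the two partners already stand together. From there the same saddle point presents a 22.1 kcal/mol barrier in electronic energy above the complex of the two partners at ωB97M-V/def2-TZVP//B3LYP-D3(BJ)/def2-SVP in the gas phase. How far apart do the two zeros lie? Counted from the complex of the two partners the barrier in electronic energy at B3LYP-D3(BJ)/def2-SVP in the gas phase is 7.4 kcal/mol higher than counted from the separated molecules. The depth of the complex is no sharp number here: in a double-zeta basis close partners borrow each other's basis functions, and that lowers both the complex and the transition state by a few kcal/mol against the separated molecules.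

The level of theory is the next thing to vary. The barrier in electronic energy above the separated molecules in the gas phase, always with the saddle point and the minima on both sides as optimised at B3LYP-D3(BJ)/def2-SVP, comes to 11.5 kcal/mol at B3LYP-D3(BJ)/def2-SVP, 13.8 kcal/mol at B3LYP-D3(BJ)/def2-TZVP, 17.1 kcal/mol at ωB97X-D/6-311+G(d,p) and 16.1 kcal/mol at ωB97M-V/def2-TZVP. How large is each step away from the level of the geometries? Set against B3LYP-D3(BJ)/def2-SVP, B3LYP-D3(BJ)/def2-TZVP//B3LYP-D3(BJ)/def2-SVP raises the barrier, counted from the separated molecules, by 2.4 kcal/mol, both in electronic energy in the gas phase. In the second comparison, set against B3LYP-D3(BJ)/def2-SVP, ωB97X-D/6-311+G(d,p)//B3LYP-D3(BJ)/def2-SVP raises the barrier, counted from the separated molecules, by 5.7 kcal/mol, both in electronic energy in the gas phase.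

Solvent comes last, with two continuum models for each of two solvents. For the first solvent, going from the gas phase to a conductor-like polarizable continuum model of acetonitrile at B3LYP-D3(BJ)/def2-SVP, in electronic energy, raises the barrier, counted from the separated molecules, by 3.8 kcal/mol, and going from the gas phase to the SMD (solvation model based on density) continuum model of acetonitrile at B3LYP-D3(BJ)/def2-SVP, in electronic energy, raises the barrier, counted from the separated molecules, by 4.1 kcal/mol. For the other solvent, going from the gas phase to a conductor-like polarizable continuum model of toluene at B3LYP-D3(BJ)/def2-SVP, in electronic energy, raises the barrier, counted from the separated molecules, by 2.0 kcal/mol, and going from the gas phase to the SMD (solvation model based on density) continuum model of toluene at B3LYP-D3(BJ)/def2-SVP, in electronic energy, raises the barrier, counted from the separated molecules, by 3.0 kcal/mol.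

There remains the end of the path. The step shows a reaction energy in electronic energy between the minima at the two ends of the path at B3LYP-D3(BJ)/def2-SVP in the gas phase that comes to -69.5 kcal/mol. The calculation also reports a reaction energy in electronic energy between the minima at the two ends of the path at ωB97M-V/def2-TZVP//B3LYP-D3(BJ)/def2-SVP in the gas phase that comes to -75.6 kcal/mol.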